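What happens, bond by bond, in the step `N#CC[C:9](CC#N)=[O+:8][O-:5].N#Cc1cccc(C[OH:7])c1>>N#CC[C:9](CC#N)([O:8][OH:5])[O:7]Cc1cccc(C#N)c1`, and how high is its barrier?

The answer begins with the frontier orbitals of the two molecules, where partner A is `N#CC[C:9](CC#N)=[O+:8][O-:5]`, which bears O5, O8 and C9, and partner B is `N#Cc1cccc(C[OH:7])c1`, which bears H7 and O7. Partner A has the HOMO of partner A at -7.4 eV at B3LYP-D3(BJ)/def2-SVP and the LUMO of partner A at -3.1 eV at B3LYP-D3(BJ)/def2-SVP. Partner B has the HOMO of partner B at -7.4 eV at B3LYP-D3(BJ)/def2-SVP and the LUMO of partner B at -1.7 eV at B3LYP-D3(BJ)/def2-SVP. Which pairing of a filled and an empty orbital lies closer in energy? The gap from the HOMO of partner A to the LUMO of partner B at B3LYP-D3(BJ)/def2-SVP, 5.7 eV, is larger than the gap from the HOMO of partner B to the LUMO of partner A at B3LYP-D3(BJ)/def2-SVP, 4.3 eV.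

As drawn, from left to right, this step is an addition of the O-H bond of a single water or alcohol molecule across a carbonyl oxide, computed in the gas phase.

Now the drawn structures. In partner A, C9 bears two cyanomethyl groups and a double bond to O8, which carries a formal positive charge and is bonded to O5, which carries a formal negative charge. In partner B, O7 bears H7 and a methylene group on a benzene ring, and that ring has a cyano group meta to the methylene. Two bonds have to form, C9-O7 and O5-H7; O7-H7 has to break, and C9-O8 drops to a single bond. The cyanomethyl groups sit on the reacting carbon C9 itself, and the ring stands one methylene away from O7.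

By bond order is meant the Wiberg bond order in the IAO basis, by charge the IAO charge, at B3LYP-D3(BJ)/def2-SVP. Does all of this happen in one go, how long are the bonds at the saddle point, and how far has each come? The path has a single stage. The optimised saddle point has a single imaginary frequency of 370i cm-1 and C9-O7 at 2.05 Å and O5-H7 at 1.47 Å and O7-H7 at 1.07 Å at the transition state. Its bond orders are a bond order of 0.31 for C9-O7, a bond order of 0.27 for O5-H7 and a bond order of 0.61 for O7-H7.

Do the two bonds to H7 move as a pair? Along the path O5-H7 and O7-H7 change together, and O5-H7 and O7-H7 are about equally far along at the transition state. Where does this point lie between reactants and product? The three forming and breaking bonds have made 25% of their change in bond order on average at the transition state, and the transition state is early. Which partner gives electrons on the way there? Partner B has given up 0.07 e of charge at the transition state.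

How high is the climb, and where does the step end? Unless something else is named, an energy here is a free energy (harmonic, 1 M) at ωB97M-V/def2-TZVP on geometries from B3LYP-D3(BJ)/def2-SVP in the gas phase and a barrier is counted from the separated molecules. The calculation gives a 5.3 kcal/mol barrier at ωB97M-V/def2-TZVP//B3LYP-D3(BJ)/def2-SVP in the gas phase, in free energy (harmonic, 1 M), above the separated molecules. For the product `N#CCC(CC#N)(OO)OCc1cccc(C#N)c1`, the step arrives at a reaction energy of -38.1 kcal/mol at ωB97M-V/def2-TZVP//B3LYP-D3(BJ)/def2-SVP in the gas phase, in free energy (harmonic, 1 M), between the separate, relaxed molecules of the two sides.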